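`CC[C@:7]1(C(F)(F)F)[CH2:2][C:8](=O)[O:1]1>>CC[C:7](C(F)(F)F)=[CH2:2].O=[C:8]=[O:1]`

`CC[C@@:7]1(C2CCCC2)[CH2:2][C:8](=O)[O:1]1>>CC[C:7](C1CCCC1)=[CH2:2].O=[C:8]=[O:1]`

As drawn, from left to right, either reaction is a loss of carbon dioxide from a beta-lactone ([2+2] cycloreversion to an alkene).

Notes to self, on the trifluoromethyl member and the cyclopentyl member. What stays the same in both: a four-membered ring made of C7, C2, C8 and O1. C8 is the carbonyl carbon of the lactone and carries an exocyclic oxygen, C2 is a ring methylene between C8 and C7, O1 is the ring oxygen, and C7 is the ring carbon with no hydrogen on it, bonded to C2, O1, an ethyl group and one further group. Two bonds break, the same two in both reactions: C2-C8 and C7-O1. As drawn, no bond forms between atoms that were apart. C2-C7 rises to a double bond, and O1-C8 rises to a double bond. The one change from member to member is that further group on C7: a trifluoromethyl group in the trifluoromethyl member, a cyclopentyl ring in the cyclopentyl member. It is bonded directly to C7, a reacting atom that loses its bond to O1, and it stays on C7 in the product. Each reaction gives two molecules: carbon dioxide, made of C8, O1 and the exocyclic oxygen, and an alkene with a methylene end at C2, double-bonded to C7, which keeps the ethyl group and the changed group.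

Both kinds of energy are computed on one set of geometries, optimised at B3LYP-D3(BJ)/def2-SVP, with the harmonic frequencies from there; which barrier is the lower is said only for gaps over 1.0 kcal/mol; the barriers are given at B3LYP-D3(BJ)/def2-SVP, in the gas phase, all of them; the two barriers have the same kind of zero: the reactant at its lowest located minimum; a free energy here means 298.15 K and an ideal gas at 1 atm for every molecule. The trifluoromethyl member's barrier stands at 39.3 kcal/mol and the cyclopentyl member's at 31.9 kcal/mol in electronic energy: the two lie 7.4 kcal/mol apart, and the cyclopentyl member has the lower barrier. The barriers in free energy are 36.2 kcal/mol for the trifluoromethyl member and 28.6 kcal/mol for the cyclopentyl member: the two lie 7.6 kcal/mol apart, and the cyclopentyl member has the lower barrier. With the change of the kind of energy the trifluoromethyl member's barrier moves by -3.1 kcal/mol and the cyclopentyl member's by -3.3 kcal/mol: the gap (the cyclopentyl member's barrier less the trifluoromethyl member's) goes from -7.4 kcal/mol to -7.6 kcal/mol and so moves by 0.2 kcal/mol. Among 196 counted pairs that 106 reactions of the class form, a barrier's move has a median size of 3.1 kcal/mol, a gap's move one of 0.3 kcal/mol, and eight of ten gaps move by no more than 0.7 kcal/mol; where the gap is called in electronic energy, in 151 pairs, the order holds in free energy in 142, turns in none and is too close to call in 9; this pair is among those counted. Should a further pair of this class come up, take the gap in electronic energy as the estimate of the gap in free energy, usually to within 0.7 kcal/mol; the barriers themselves move at least twice as far: 3.1 kcal/mol in the median against 0.3 kcal/mol; none of these numbers says how accurate the harmonic treatment is. This pair's own move of the gap, 0.2 kcal/mol, lies within the 0.7 kcal/mol that covers eight cases of ten; the order of the two holds, with the cyclopentyl member the lower in electronic energy as in free energy.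

How often such an estimate holds was counted on some computed cases of the class; for further cases it may hold less often.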